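`C[NH:3]O.[O:5]=[N:6][NH2:9]`

Bonds to make: N3-N6 forms and H3-O5 forms. Bond to give up: N3-H3 breaks. I start from these three.

I look at the two molecules. One is `C[NH:3]O`. Its N3 carries a methyl group, a hydroxyl group and H3. The other is `[O:5]=[N:6][NH2:9]`. Its N6 is double-bonded to O5 and single-bonded to the amino nitrogen N9. The product is `C[N:3](O)[N:6]([OH:5])[NH2:9]`. There N3 is joined to N6, and O5 carries the former H3. As drawn, N6-O5 drops to a single bond.

I trace the reacting atoms. N3 attacks N6. H3 leaves N3 and lands on O5. O5 is already tied to N6. I walk round: N3, N6, O5, H3, back to N3. At the saddle point these four atoms form a ring. N9 is the remaining labelled atom and stands outside that ring, attached to N6.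

The whole step reads `C[NH:3]O.[O:5]=[N:6][NH2:9]>>C[N:3](O)[N:6]([OH:5])[NH2:9]`. The saddle point and the minima on both sides of it were optimised at B3LYP-D3(BJ)/def2-SVP. Every other level is a single point on those geometries.

Now I need energies, and I fix the convention: energies are given in electronic energy at B3LYP-D3(BJ)/def2-SVP in the gas phase, unless something else is named, and a barrier is counted from the separated molecules.

What is open? How high is the barrier at the geometry's own level? What does the dispersion term do to it? What does a change of level do to it?

I take the shifts before the barriers. I begin with the dispersion term: at B3LYP-D3(BJ)/def2-SVP, in electronic energy, the D3(BJ) dispersion term lowers the barrier, counted from the separated molecules, by 3.5 kcal/mol. I commit to that and move on.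

Next level by name. Set against B3LYP-D3(BJ)/def2-SVP, M06-2X/def2-TZVP//B3LYP-D3(BJ)/def2-SVP raises the barrier, counted from the separated molecules, by 8.8 kcal/mol, both in electronic energy in the gas phase.

Then the remaining one. Set against B3LYP-D3(BJ)/def2-SVP, ωB97M-V/def2-TZVP//B3LYP-D3(BJ)/def2-SVP raises the barrier, counted from the separated molecules, by 9.9 kcal/mol, both in electronic energy in the gas phase.

Now the barriers themselves, in the same order of levels. For the geometry's own level the calculation finds a barrier of 40.4 kcal/mol in electronic energy above the separated molecules at B3LYP-D3(BJ)/def2-SVP in the gas phase.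

With the dispersion term left out I get a barrier of 43.9 kcal/mol in electronic energy above the separated molecules at B3LYP/def2-SVP//B3LYP-D3(BJ)/def2-SVP in the gas phase.

The next single point yields a barrier of 49.2 kcal/mol in electronic energy above the separated molecules at M06-2X/def2-TZVP//B3LYP-D3(BJ)/def2-SVP in the gas phase.

The remaining single point comes out as a barrier of 50.3 kcal/mol in electronic energy above the separated molecules at ωB97M-V/def2-TZVP//B3LYP-D3(BJ)/def2-SVP in the gas phase.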